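Question: for the ring closure `[CH:9]#[N+:3][CH2-:7].CO/[CH:8]=[CH:4]/[N+](=O)[O-]>>CO[C@@H:8]1[CH:9]=[N:3][CH2:7][C@H:4]1[N+](=O)[O-]`, how high is the barrier at each of four levels of theory applied to the same set of optimised structures?

Two bonds have to be made. C9-C8 forms between the terminal carbon of `[CH:9]#[N+:3][CH2-:7]` that is triply bonded to N3 and the alkene carbon of `CO/[CH:8]=[CH:4]/[N+](=O)[O-]` that bears the methoxy group. C7-C4 forms between the methylene carbon that carries the formal negative charge and the alkene carbon that bears the nitro group. The alkene bond C8-C4 drops to a single bond, and the triple bond C9-N3 drops to a double bond. N3, with its formal positive charge, lies between C9 and C7 in the three-atom partner. The atoms C8, C9, N3, C7 and C4 therefore end up in one five-membered ring, `CO[C@@H:8]1[CH:9]=[N:3][CH2:7][C@H:4]1[N+](=O)[O-]`, in which the formal charges on N3 and C7 are gone. No bond is broken outright in this step.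

The saddle point and the minima on both sides were optimised at B3LYP-D3(BJ)/def2-SVP in the gas phase. Every other level enters as a single point on those structures. What is open is this: how high is the barrier at each level, how much energy does the ring closure set free at each, and by how much does the barrier differ from the value of the geometry's own level?

A convention is needed for the energies: barriers are counted from the separated molecules; unless something else is named they are given in electronic energy, in the gas phase, at B3LYP-D3(BJ)/def2-SVP.

As for the height of the saddle point, on the geometries optimised at B3LYP-D3(BJ)/def2-SVP, the saddle point's and those of the minima on both sides, the barrier in electronic energy above the separated molecules in the gas phase comes to 1.5 kcal/mol at B3LYP-D3(BJ)/def2-SVP, 1.2 kcal/mol at M06-2X/6-311+G(d,p), 3.9 kcal/mol at ωB97M-V/def2-TZVP and 5.5 kcal/mol at ωB97X-D/def2-TZVP.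

Next come the reaction energies, taken in the same order of levels. The geometry's own level yields a reaction energy in electronic energy between the separate, relaxed molecules of the two sides at B3LYP-D3(BJ)/def2-SVP in the gas phase that comes to -63.7 kcal/mol. The second level in the series has a reaction energy in electronic energy between the separate, relaxed molecules of the two sides at M06-2X/6-311+G(d,p)//B3LYP-D3(BJ)/def2-SVP in the gas phase that comes to -70.7 kcal/mol. For the third level the calculation finds a reaction energy in electronic energy between the separate, relaxed molecules of the two sides at ωB97M-V/def2-TZVP//B3LYP-D3(BJ)/def2-SVP in the gas phase that comes to -71.5 kcal/mol. The fourth level comes out with a reaction energy in electronic energy between the separate, relaxed molecules of the two sides at ωB97X-D/def2-TZVP//B3LYP-D3(BJ)/def2-SVP in the gas phase that comes to -68.8 kcal/mol.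

What remains is the shift of the barrier against the geometry's own level, one level after another. For the second level of the series, in electronic energy in the gas phase, the change from B3LYP-D3(BJ)/def2-SVP to M06-2X/6-311+G(d,p)//B3LYP-D3(BJ)/def2-SVP moves the barrier, counted from the separated molecules, by 0.4 kcal/mol, which counts as about the same. For the third, in electronic energy in the gas phase, the change from B3LYP-D3(BJ)/def2-SVP to ωB97M-V/def2-TZVP//B3LYP-D3(BJ)/def2-SVP raises the barrier, counted from the separated molecules, by 2.3 kcal/mol. For the fourth, in electronic energy in the gas phase, the change from B3LYP-D3(BJ)/def2-SVP to ωB97X-D/def2-TZVP//B3LYP-D3(BJ)/def2-SVP raises the barrier, counted from the separated molecules, by 3.9 kcal/mol.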